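The reaction is drawn as `CC[C:4]#[C:2][CH2:1][O:7][S:5]CC(=O)OC>>CC[C:4](=[C:2]=[CH2:1])[S@@:5](CC(=O)OC)=[O:7]`. An ethyl group sits on C4, one end of the carbon-carbon triple bond; C2, the other end, bears the methylene carbon C1, and C1 carries O7. O7 is bonded to the sulfur atom S5, and S5 carries a methylene group that leads on to a methyl ester. The reacting atoms thus make up one open chain, C4, C2, C1, O7, S5, with the ethyl group on one terminus and the ester-bearing methylene on the other. The step drawn here, read from left to right, is a [2,3]-sigmatropic rearrangement of a propargylic sulfenate to an allenyl sulfoxide. The two termini of that chain become bonded to each other: C4-S5 forms, a new carbon-sulfur bond. In the same step C1-O7 breaks, and the oxygen stays on sulfur alone. C2-C1 rises to a double bond, C4-C2 drops from a triple to a double bond, and O7-S5 rises to a double bond. The ethyl group and the ester-bearing methylene keep their bonds as drawn. At the saddle point the reacting atoms form a ring of five atoms. In the product `[CH2:1]=[C:2]=[C:4](CC)[S@:5](=[O:7])CC(=O)OC`, C4, C2 and C1 make up an allene: C1 is a terminal methylene, C2 bears its two double bonds and no substituent, and C4 bears the ethyl group and S5. S5 now bears O7, C4 and the ester-bearing methylene, and it is drawn with a defined configuration. B3LYP-D3(BJ)/def2-SVP, gas phase, for energies, geometries and harmonic frequencies alike; in this class one molecule passes through the saddle point, and both barriers count from the reactant at its lowest located minimum. Added here is the change in zero-point energy, the energy that a molecule's vibrations keep even at absolute zero. A correction of -1.8 kcal/mol leads from 21.5 kcal/mol in electronic energy to 19.7 kcal/mol with zero-point energy. Over 66 counted reactions of the class: a median of -1.5 kcal/mol, -1.8 kcal/mol to -1.3 kcal/mol for four in five. For a further reaction of the class: its electronic barrier less 1.5 kcal/mol, margin 0.3 kcal/mol: enough in at least four of five counted reactions. Here: 21.5 kcal/mol less 1.5 kcal/mol leaves 20.0 kcal/mol, against 19.7 kcal/mol computed: 0.3 kcal/mol apart, inside the margin.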